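Let us begin with what the forecaster could see and what it could not: it had the structures, the bonds that change, the level and the medium, and it had no number of the calculation. We put the same drawing on the board: `[CH2:7]=[S+:5][O-:8].CC(C)(C)C(=O)[CH:3]=[CH2:9]>>CC(C)(C)C(=O)[C@H:3]1[CH2:7][S:5][O:8][CH2:9]1`. The step drawn here, read from left to right, is a 1,3-dipolar cycloaddition of a sulfine (a thiocarbonyl oxide) to an alkene. Partner A is `[CH2:7]=[S+:5][O-:8]`, which bears S5, C7 and O8, and partner B is `[CH2:9]=[CH:3]C(=O)C(C)(C)C`, which bears C3 and C9.

Let us read the drawing slowly. C7 is the methylene end of partner A and is joined to S5, and S5 carries O8. Partner A has a formal positive charge on S5 and a formal negative charge on O8. In partner B, C3 is the alkene carbon that bears the carbonyl group with its tert-butyl group, and C9 is the terminal methylene. C7-C3 forms and O8-C9 forms, so a five-membered ring closes with S5 and O8 next to each other in it. C7-S5 drops to a single bond, and C3-C9 drops to a single bond.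

The forecaster reasoned that the barrier would be set by the loss of pi bonding and by the cost of distorting both partners toward the ring. It reasoned that the build-up of the new bonds should offset that cost. The forecaster thought of partner B as an electron-poor alkene and of partner A as a reactive and polarizable dipole, and from that pairing it guessed a value for the barrier above the complex of the two partners. It expected the new carbon-carbon bond to be shorter at the saddle point than the new carbon-oxygen bond, because it took C7 for the softer terminus and, probably mistakenly, for the more nucleophilic one, which in a sulfine is usually the oxygen. It reasoned that the soft sulfur center should stabilize the charge that builds up. Both forming bonds should still be long compared with their product values, and the forecaster concluded that the transition state would be early.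

We now turn to the calculation. At the transition state the reacting atoms form a ring of five atoms, in the endo arrangement, with the carbonyl group of partner B s-cis to the reacting C3-C9 double bond. The path runs in one stage, and the saddle point has a single imaginary frequency of 424i cm-1.

We mark C7-C3 at 1.54 Å at the product end of the path on the board, and beside it C7-C3 at 2.37 Å at the transition state. The forecast of 2.25 Å for C7-C3 was 0.12 Å too short, which counts as a hit. On the other side of the ring we write O8-C9 at 1.41 Å at the product end of the path, and next to that O8-C9 at 1.97 Å at the transition state. The forecast of 2.40 Å for O8-C9 was 0.43 Å too long. The guess that the new carbon-carbon bond would be shorter at the saddle point than the new carbon-oxygen bond did not hold.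

We need a second measure. The charges are IAO charges and the bond orders are of Wiberg's kind, in the IAO basis, at B3LYP-D3(BJ)/def2-SVP. The two forming bonds stand at a bond order of 0.31 for C7-C3 at the transition state and a bond order of 0.43 for O8-C9. The bonds already present in the partners carry a bond order of 1.42 for C7-S5, a bond order of 1.43 for C3-C9 and a bond order of 1.12 for S5-O8. C7-C3 stands at 30% of its change in bond order, and O8-C9 stands at 42% of its change in bond order. On average the two forming bonds stand at 36% of their change in bond order. The calculation adds a synchronicity of 0.84 at the transition state. As to the place of the saddle point along the path, the blind forecast that the transition state would be early holds: the saddle point is early.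

That leaves the energies for the right side of the board. What follows is electronic energy with zero-point energy at M06-2X/def2-TZVP on geometries from B3LYP-D3(BJ)/def2-SVP in the gas phase wherever nothing else is named, with each barrier counted from the complex of the two partners. For the whole step we write down a -27.6 kcal/mol reaction energy in electronic energy with zero-point energy between the minima at the two ends of the path at M06-2X/def2-TZVP//B3LYP-D3(BJ)/def2-SVP in the gas phase. We then take the cost of bending each partner into its shape at the saddle point. The electronic distortion energy of partner A at B3LYP-D3(BJ)/def2-SVP in the gas phase, 12.2 kcal/mol, is larger than that of partner B, 8.3 kcal/mol. The 12.2 kcal/mol of electronic energy to distort partner A, the 8.3 kcal/mol of electronic energy to distort partner B and the electronic interaction energy of -15.9 kcal/mol between them add up to the barrier of 4.6 kcal/mol in electronic energy above the separated molecules at B3LYP-D3(BJ)/def2-SVP in the gas phase. Last on the board stands a barrier in electronic energy with zero-point energy above the complex of the two partners at M06-2X/def2-TZVP//B3LYP-D3(BJ)/def2-SVP in the gas phase that comes to 20.5 kcal/mol. The blind forecast of 13.0 kcal/mol for the barrier in electronic energy with zero-point energy above the complex of the two partners at M06-2X/def2-TZVP//B3LYP-D3(BJ)/def2-SVP in the gas phase was 7.5 kcal/mol too low.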